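`O=c1o[c:10](-c2ccccc2)[cH:4][cH:8][cH:7]1.CS[C:3]#[CH:2]>>CS[C:3]1=[CH:2][C@@:10]2(c3ccccc3)OC(=O)[C@@H:7]1[CH:8]=[CH:4]2`

`CO[c:10]1[cH:4][cH:8][cH:7]c(=O)[o:1]1.CS[C:3]#[CH:2]>>CO[C@:10]12[CH:4]=[CH:8][C@H:7](C(=O)[O:1]1)[C:3](SC)=[CH:2]2`

As drawn, from left to right, either reaction is a Diels-Alder reaction of a 2-pyrone with an alkyne.

The alkyne is the same in the phenyl member and the methoxy member: a terminal alkyne with a methylthio group on C3 and a hydrogen on C2. The ring partner in each is a pyrone, a six-membered ring of five carbons and one oxygen, with a carbonyl group beside that oxygen. Going round the ring from the carbonyl carbon, we pass C7, C8, C4 and C10, and C10 is bonded back to the ring oxygen.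

Two bonds form, and they are the same in both reactions: C7-C3 and C10-C2. No bond breaks as drawn. C3-C2 drops to a double bond. In the ring, C4-C10 drops to a single bond, C7-C8 drops to a single bond, and C8-C4 rises to a double bond.

The one group that differs sits on C10: a phenyl ring in the phenyl member, and a methoxy group, joined through its oxygen, in the methoxy member. C10 gains a new bond, so the group stands directly on a reacting atom.

Each product is a bridged bicyclic lactone. C10 and C7 are the bridgeheads, joined by three two-atom bridges: C3 and C2, C8 and C4, and the lactone oxygen with the carbonyl carbon. The methylthio group stays on C3, now an alkene carbon beside C7.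

Both members' barriers are counted from the separated molecules; no structure is optimised anew in the solvent model: the geometries are the gas-phase ones; the barriers are given in electronic energy, all of them at B3LYP-D3(BJ)/def2-SVP; no lower barrier is named where the two lie within 1.0 kcal/mol.

The phenyl member's barrier stands at 19.4 kcal/mol and the methoxy member's at 18.1 kcal/mol in the gas phase: the two lie 1.3 kcal/mol apart, and the methoxy member has the lower barrier.

The barriers in a conductor-like polarizable continuum model of acetonitrile are 22.0 kcal/mol for the phenyl member and 19.4 kcal/mol for the methoxy member: the methoxy member has the lower barrier, by 2.6 kcal/mol.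

Going from the gas phase to the conductor-like model of acetonitrile, the barrier of the phenyl member moves by +2.6 kcal/mol, that of the methoxy member by +1.3 kcal/mol; taken as the methoxy member's barrier less the phenyl member's, the gap is -1.3 kcal/mol in the gas phase and -2.6 kcal/mol in the conductor-like model of acetonitrile, a move of 1.3 kcal/mol.

Taking the counted pairs of the class together, 533 pairs of 315 reactions, a single barrier moves by a median of 1.2 kcal/mol, the gap of a pair by a median of 0.5 kcal/mol, signs left aside; eight of ten gaps stay within 0.9 kcal/mol; the order that is called in the gas phase, in 344 pairs, stands in the conductor-like model of acetonitrile in 308, is turned round in none and is too close to call in 36; this pair is among those counted.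

Where a further pair of the class comes in, the gap in the gas phase carries over to the conductor-like model of acetonitrile as it is, within 0.9 kcal/mol in eight cases of ten; the barriers themselves move at least twice as far: 1.2 kcal/mol in the median against 0.5 kcal/mol; the 0.9 kcal/mol comes from the spread of the gaps' moves and says nothing of the error of the continuum model.

This pair's gap moves by 1.3 kcal/mol, beyond the allowance of 0.9 kcal/mol; the pair's order holds: the methoxy member has the lower barrier in the gas phase and in the conductor-like model of acetonitrile.

How often such an estimate holds was counted on some computed cases of the class; for further cases it may hold less often.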